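How high is the barrier of the step `c1ccc(O/[CH:7]=[CH:4]\[O:5][CH2:6][C:8]#[CH:2])cc1>>c1ccc(O[C@@H:7]([CH:2]=[C:8]=[CH2:6])[CH:4]=[O:5])cc1`, and what does the quoted number depend on?

The phenoxy group sits on C7, and C7 is joined by a double bond to C4. C4 carries O5, and O5 carries the methylene carbon C6. C6 is joined to C8, and C8 is triply bonded to the terminal carbon C2. The step must form C7-C2 and break O5-C6. On the way to the product, C4-O5 rises to a double bond, C7-C4 drops to a single bond, C8-C2 drops to a double bond, and C6-C8 gains double-bond character. At the transition state, the reacting atoms form a ring of six atoms. The step drawn here, read from left to right, is a propargyl Claisen-type [3,3]-sigmatropic rearrangement to an allene.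

The forecaster reasoned that the phenoxy group on C7 would act as a donor and lower the barrier somewhat. The forecaster judged the alkyne to be the main cost, since its in-plane pi bond would have to bend to form the new bond. The barrier should then sit slightly above that of the simplest aliphatic ether of this type. The forecaster reasoned that turning the enol ether into a carbonyl would be a strong driving force. It expected part of that gain to be offset by trading the alkyne for the allene and by moving the phenoxy group off its vinyl carbon. The forecaster concluded that the step would be moderately exothermic.

Barriers are counted from the reactant at its lowest located minimum; unless something else is named they are given in electronic energy, in the gas phase, at ωB97M-V/def2-TZVP//B3LYP-D3(BJ)/def2-SVP. The calculation arrives at a barrier in electronic energy above the reactant at its lowest located minimum at ωB97M-V/def2-TZVP//B3LYP-D3(BJ)/def2-SVP in the gas phase that comes to 33.1 kcal/mol. The blind forecast of 29.0 kcal/mol for the barrier in electronic energy above the reactant at its lowest located minimum at ωB97M-V/def2-TZVP//B3LYP-D3(BJ)/def2-SVP in the gas phase came out 4.1 kcal/mol too low.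

The next question is what other levels give for the same structures. Keeping the structures of the saddle point and of the minima on both sides as B3LYP-D3(BJ)/def2-SVP gave them, the barrier in electronic energy above the reactant at its lowest located minimum in the gas phase is 26.8 kcal/mol at B3LYP-D3(BJ)/def2-SVP, 25.7 kcal/mol at B3LYP-D3(BJ)/def2-TZVP, 28.9 kcal/mol at PBE0-D3(BJ)/def2-TZVP, 33.4 kcal/mol at ωB97X-D/def2-TZVP and 33.1 kcal/mol at ωB97M-V/def2-TZVP. Each of these levels can also be set against the level that supplied the geometries. In electronic energy in the gas phase, the change from B3LYP-D3(BJ)/def2-SVP to B3LYP-D3(BJ)/def2-TZVP//B3LYP-D3(BJ)/def2-SVP lowers the barrier, counted from the reactant at its lowest located minimum, by 1.1 kcal/mol. Likewise, in electronic energy in the gas phase, the change from B3LYP-D3(BJ)/def2-SVP to PBE0-D3(BJ)/def2-TZVP//B3LYP-D3(BJ)/def2-SVP raises the barrier, counted from the reactant at its lowest located minimum, by 2.1 kcal/mol. Finally, in electronic energy in the gas phase, the change from B3LYP-D3(BJ)/def2-SVP to ωB97X-D/def2-TZVP//B3LYP-D3(BJ)/def2-SVP raises the barrier, counted from the reactant at its lowest located minimum, by 6.6 kcal/mol.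

Solvent comes last, with two solvents to consider. Going from the gas phase to a conductor-like polarizable continuum model of acetonitrile at B3LYP-D3(BJ)/def2-SVP, in electronic energy, moves the barrier, counted from the reactant at its lowest located minimum, by 0.4 kcal/mol, which counts as about the same, and going from the gas phase to the SMD (solvation model based on density) continuum model of acetonitrile at B3LYP-D3(BJ)/def2-SVP, in electronic energy, moves the barrier, counted from the reactant at its lowest located minimum, by 0.2 kcal/mol, which counts as about the same. The second solvent comes next. Going from the gas phase to a conductor-like polarizable continuum model of toluene at B3LYP-D3(BJ)/def2-SVP, in electronic energy, moves the barrier, counted from the reactant at its lowest located minimum, by 0.3 kcal/mol, which counts as about the same, and going from the gas phase to the SMD (solvation model based on density) continuum model of toluene at B3LYP-D3(BJ)/def2-SVP, in electronic energy, moves the barrier, counted from the reactant at its lowest located minimum, by 0.2 kcal/mol, which counts as about the same.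

The step leads to `[CH2:6]=[C:8]=[CH:2][C@@H:7]([CH:4]=[O:5])Oc1ccccc1`, with C4 now an aldehyde carbon and C8 the centre of the allene. The path ends with a reaction energy of -21.4 kcal/mol in electronic energy between the minima at the two ends of the path at B3LYP-D3(BJ)/def2-SVP in the gas phase. The calculation also has a reaction energy of -20.3 kcal/mol in electronic energy between the minima at the two ends of the path at ωB97M-V/def2-TZVP//B3LYP-D3(BJ)/def2-SVP in the gas phase. It adds a reaction energy of -24.5 kcal/mol in electronic energy between the separate, relaxed molecules of the two sides at ωB97M-V/def2-TZVP//B3LYP-D3(BJ)/def2-SVP in the gas phase. The blind forecast of -12.0 kcal/mol for the reaction energy in electronic energy between the separate, relaxed molecules of the two sides at ωB97M-V/def2-TZVP//B3LYP-D3(BJ)/def2-SVP in the gas phase came out 12.5 kcal/mol too high.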